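What would a forecaster think first on seeing `Cl/[CH:9]=[CH:3]/[CH:1]=[CH2:5].O=C1OCC[C:6]1=[CH2:8]>>O=C1OCC[C@@:6]12[C@H:9](Cl)[CH:3]=[CH:1][CH2:5][CH2:8]2`?

As drawn, from left to right, this step is a Diels-Alder reaction.

Partner A is `[CH2:5]=[CH:1]/[CH:3]=[CH:9]/Cl`, which bears C1, C3, C5 and C9, and partner B is `[CH2:8]=[C:6]1CCOC1=O`, which bears C6 and C8. The drawing joins C5 to C8 and C9 to C6, and a six-membered ring closes. C9 carries the chlorine, C5 and C8 are methylene ends, and C6 is the ring carbon next to the carbonyl.

Which of the two new bonds should be the shorter at the transition state? The forecaster reasoned that the ester carbonyl would drain electron density mainly from C8. It reasoned that the chlorine on C9 would leave C5 as the most nucleophilic end of the diene. The forecaster judged C5 and C8 the best electronic match. That bond should be well advanced at the transition state, and C9-C6 should lag far behind it. The forecaster thought the pairing of C9 with C6 electronically less favourable.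

How high should the barrier be? The forecaster expected the chlorine to do little to speed the step. It reasoned that bringing two molecules together would add to the free-energy cost. Both points should push the barrier up.

What should the transition state look like? The forecaster argued that an exergonic step with one bond barely begun should have a transition state like the separated partners. It concluded that the transition state would be early.

Now the saddle point itself, and its geometry. The optimised structure carries a single imaginary frequency of 461i cm-1. In that motion, C5-C8 makes up 71% of the stretching of the two forming bonds in the imaginary mode, and C9-C6 makes up 29% of the stretching of the two forming bonds in the imaginary mode.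

How long is the bond between the two methylene ends? The optimised structure has C5-C8 at 2.06 Å at the transition state. The forecast of 2.15 Å for C5-C8 proved 0.09 Å too long, which counts as a hit.

And the bond at the carbon with the chlorine? Here the saddle point has C9-C6 at 2.52 Å. The forecast of 2.45 Å for C9-C6 proved 0.07 Å too short, which counts as a hit. For scale, the path ends with C5-C8 at 1.53 Å at the product end of the path and C9-C6 at 1.54 Å.

The next question concerns the electrons of the new bonds. Charges are IAO charges and bond orders are Wiberg bond orders in the IAO basis, at B3LYP-D3(BJ)/def2-SVP. In the calculation, the bond order of C5-C8 at the transition state, 0.46, is larger than that of C9-C6, 0.23. Measured against the whole path, C5-C8 stands at 46% of its change in bond order at the transition state, and C9-C6 stands at 24% of its change in bond order. The two forming bonds have made 35% of their change in bond order on average. The blind forecast that the transition state would be early holds: this is an early transition state.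

Does charge pass between the partners? At the saddle point, partner A has given up 0.08 e of charge at the transition state, and partner B has taken up 0.08 e of charge at the transition state.

What remains is the energy. In what comes now, unless something else is named, barriers are counted from the separated molecules and given in free energy (low modes after Grimme, 1 M), in the gas phase, at PBE0-D3(BJ)/def2-TZVP//B3LYP-D3(BJ)/def2-SVP. The frontier orbitals give one direction for that charge to face: the gap from the HOMO of partner A to the LUMO of partner B at B3LYP-D3(BJ)/def2-SVP, 5.0 eV, is smaller than the gap from the HOMO of partner B to the LUMO of partner A at B3LYP-D3(BJ)/def2-SVP, 6.2 eV.

What does it cost to bring the partners into their shapes at the saddle point? Here, the electronic distortion energy of partner A at B3LYP-D3(BJ)/def2-SVP in the gas phase, 17.9 kcal/mol, is larger than that of partner B, 11.7 kcal/mol. Against that cost stands an electronic interaction energy of -20.1 kcal/mol between the two distorted partners at the transition state at B3LYP-D3(BJ)/def2-SVP in the gas phase.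

How do the two ends of the step compare? Between them lies a reaction energy of -31.5 kcal/mol between the separate, relaxed molecules of the two sides, in free energy (low modes after Grimme, 1 M) at PBE0-D3(BJ)/def2-TZVP//B3LYP-D3(BJ)/def2-SVP in the gas phase.

How high is the pass itself? The electronic profile has a 9.4 kcal/mol barrier above the separated molecules, in electronic energy at B3LYP-D3(BJ)/def2-SVP in the gas phase. The free-energy profile has a 25.2 kcal/mol barrier above the separated molecules, in free energy (low modes after Grimme, 1 M) at PBE0-D3(BJ)/def2-TZVP//B3LYP-D3(BJ)/def2-SVP in the gas phase. The blind forecast of 28.0 kcal/mol for the barrier in free energy (low modes after Grimme, 1 M) above the separated molecules at PBE0-D3(BJ)/def2-TZVP//B3LYP-D3(BJ)/def2-SVP in the gas phase proved 2.8 kcal/mol too high.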